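`[CoH:5]<-1(<-[P:2](C)(C)C)(<-[C-]#[O+])(<-[CH:1](C[C@@]2(CC=C)C(=O)OC[C@H]2NCc2ccccc2)=[CH2:3]1)<-[C-:4]#[O+]`

The organic partner is a five-membered lactone with a benzylamino group on one ring carbon and two allyl groups on the neighbouring quaternary carbon; one allyl sits side-on on Co5 through C1 and C3, and the other stays free.

`[CoH:5]<-1(<-[P:2](C)(C)C)(<-[C-]#[O+])(<-[CH:1](C[C@@]2(CC=C)C(=O)OC[C@H]2NCc2ccccc2)=[CH2:3]1)<-[C-:4]#[O+]>>[Co:5](<-[C-]#[O+])(<-[P:2](C)(C)C)([C@H:1](C[C@@]1([C@@H](COC1=O)NCc1ccccc1)CC=C)[CH3:3])<-[C-:4]#[O+]`

What happens here is a hydride shift from cobalt to the end carbon of a bound alkene. Now look at the metal: the ligands on Co5 at the start include trimethylphosphine and two carbon monoxide ligands, and the hydride H5 sits on it too. The source of the coordinates and energies is a neural network potential named OrbMol v2; OrbMol v2 aims to copy ωB97M-V/def2-TZVPD, and a small network taught at this level on like steps corrected both geometries and energies. C3-H5 forms, and Co5-H5 and Co5-C3 pass into an agostic contact. The drawing leaves it out, but at the end H5 and C3 are still held by Co5, an agostic contact.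

The forecaster had the drawing, the kind of step, the method and a note on the starting form, but no number. The forecaster read the metal as a saturated centre and reasoned that the alkene, held in the belt by back-donation from cobalt, had to turn before H5 could reach C3, a real but moderate cost on top of bending H5 off its axis. It judged that the strong donor phosphine made the hydride electron-rich, which helped the migration. Against that, it weighed the quaternary chain on C1, which left a secondary alkyl on a crowded metal. It expected a side-on hold from a carbon-hydrogen bond of the new methyl group to win back part of what the unsaturated product lost. It reasoned that trading the metal-hydrogen bond and the alkene hold for a carbon-hydrogen bond and a metal-carbon bond came out nearly neutral, and slightly uphill for a branched alkyl. It also expected a somewhat late saddle point resembling an agostic alkyl, with Co5-H5 stretched only modestly and C3-H5 still long but well advanced.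

Now the calculation. The measure is gas-phase electronic energy, from the starting minimum. The step passes a saddle point 8.9 kcal/mol above the start. The barrier comes from one initial conformer. The guess for the barrier, 12.0 kcal/mol, turned out 3.1 kcal/mol too high. The step ends 5.7 kcal/mol above its start. The product form faces 3.2 kcal/mol for the reverse step. The guess of 5.0 kcal/mol for the end minus the start lay 0.7 kcal/mol too low.

On to the geometry, starting with the new bond. C3-H5 passes from 1.60 Å in the transition structure to 1.22 Å in the product form. The forecast of 1.68 Å for C3-H5 at the saddle proved 0.08 Å too long. Then the old one. In the reactant form Co5-H5 is 1.46 Å, at the saddle point 1.50 Å, in the product form 1.63 Å. The guess of 1.52 Å for Co5-H5 in the transition state ended up 0.02 Å too long. Next, the carbon leaving the metal. In the reactant form Co5-C3 is 2.04 Å, at the transition state 2.10 Å, in the product form 2.12 Å. C1-C3 is 1.40 Å in the reactant form, 1.41 Å in the transition structure and 1.48 Å in the product form. At the saddle point Co5-C1 is 2.07 Å, in the product form 1.98 Å. The ligands get a line as well. Co5-P2 stands at 2.18 Å in the transition state, against 2.22 Å in the reactant form and 2.15 Å in the product form. Co5-C4 is 1.77 Å in the reactant form, 1.79 Å at the saddle point and 1.82 Å in the product form. The alkene starts turned across the bond from Co5 to H5 and must line up on the way. On Co5, P2 starts opposite H5, and at the end it still stands opposite H5.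

Last, the fine print. All three points were calculated with paired spins, as a singlet. Zero-point energy is not part of the electronic energies, and a hydrogen moves in this step. Forms with the ligands rearranged were not computed. No other reactive group of the molecule was tested. Which carbon ends on cobalt was set by the drawing and not found by the calculation.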